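Let us start with what the drawing gives us, `CC[C:7]1=[C:3](C#N)[C@H:9]2O[C@@H:4]1[CH:6]=[CH:2]2`. C7 carries the ethyl group, C3 carries the cyano group, and a double bond joins these two carbons. C3 is bonded to C9 and C7 to C4; C9 and C4 are the two bridgeheads, each with one hydrogen and each bonded to the oxygen. The other two-carbon bridge is C2 and C6, also a double bond, with one hydrogen on each carbon. So what we have on the board is a six-membered carbon ring spanned by one oxygen atom, with two five-membered rings sharing that oxygen.

Now, where can this molecule come apart? The oxygen keeps both of its bonds on the two routes we draw here, and each route takes a two-carbon bridge off the bridgeheads. That gives us a fork with two branches, and we keep the same labels on both drawings.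

One branch is this: `CC[C:7]1=[C:3](C#N)[C@H:9]2O[C@@H:4]1[CH:6]=[CH:2]2>>CC[c:7]1[c:3](C#N)[cH:9]o[cH:4]1.[CH:2]#[CH:6]`. C9-C2 and C4-C6 break, C2 and C6 leave as acetylene, `C#C`, and the ethyl and cyano groups stay on the ring, which ends as the furan `CCc1cocc1C#N`. The other branch is this: `CC[C:7]1=[C:3](C#N)[C@@H:9]2O[C@H:4]1[CH:6]=[CH:2]2>>CC[C:7]#[C:3]C#N.o1[cH:9][cH:2][cH:6][cH:4]1`. Here C9-C3 and C4-C7 break, and C7 and C3 leave as one alkyne, `CC[C:7]#[C:3]C#N`, with the ethyl group on C7 and the cyano group on C3. The remaining furan, `c1ccoc1`, has hydrogens alone on its carbons. Each branch gives one furan and one alkyne; they differ in which bridge departs. The reactants drawn for the two branches are mirror images, but either enantiomer can take either path.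

What would one expect from these structures alone? The forecaster reasoned that the cyano group on C3 would conjugate with the triple bond growing between C7 and C3. It expected that this help would already be felt at the transition state. The forecaster thought that the ethyl group on C7 would add mild donation. It judged that C2 and C6 would offer no such help with hydrogen alone on them. The forecaster expected that the loss of the more substituted bridge would come with the lower barrier, and it guessed a size for the gap as well.

Barriers are counted from the reactant at its lowest located minimum; unless something else is named they are given in electronic energy, in the gas phase, at ωB97M-V/def2-TZVP//B3LYP-D3(BJ)/def2-SVP. The blind forecast that the loss of more substituted bridge path would have the lower barrier holds: the barrier in electronic energy above the reactant at its lowest located minimum at ωB97M-V/def2-TZVP//B3LYP-D3(BJ)/def2-SVP in the gas phase on the loss of more substituted bridge path, 39.5 kcal/mol, is lower than that on the loss of less substituted bridge path, 43.2 kcal/mol. As for the size of the gap, the blind forecast of 5.0 kcal/mol for the gap by which the loss of more substituted bridge path would lie below the other, both barriers taken in electronic energy above the reactant at its lowest located minimum at ωB97M-V/def2-TZVP//B3LYP-D3(BJ)/def2-SVP in the gas phase, came out 1.3 kcal/mol too large, which counts as a hit.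

Now we walk each path up to its transition state and ask how far the breaking bonds have moved there. Bond orders are Wiberg bond orders in the IAO basis, at B3LYP-D3(BJ)/def2-SVP. Take the bridge of C2 and C6: C9-C2 stands at 57% of its change in bond order at the transition state of the loss of less substituted bridge path, and C4-C6 stands at 63% of its change in bond order. Now the bridge of C7 and C3: C9-C3 stands at 69% of its change in bond order at the transition state of the loss of more substituted bridge path, and C4-C7 stands at 50% of its change in bond order. C9-C3 is further along than C4-C7 at the transition state of the loss of more substituted bridge path.

With both transition states on the board, we come back to the two barriers. The loss of more substituted bridge path is favoured over the loss of less substituted bridge path, of the paths computed. In numbers, the barrier in electronic energy above the reactant at its lowest located minimum at ωB97M-V/def2-TZVP//B3LYP-D3(BJ)/def2-SVP in the gas phase of the loss of more substituted bridge path lies 3.7 kcal/mol below that of the loss of less substituted bridge path.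

What sets the two transition states apart? We start with the mean progress: the mean share of their change in bond order that the two breaking bonds have made at the transition state of the loss of less substituted bridge path, 60%, and that at the transition state of the loss of more substituted bridge path, 60%, are about the same. Next comes the evenness of each pair of breaking bonds: the synchronicity at the transition state of the loss of more substituted bridge path, 0.85, is smaller than that at the transition state of the loss of less substituted bridge path, 0.95. And where does each transition state stand along its own path? The transition state of the loss of less substituted bridge path is late, and the transition state of the loss of more substituted bridge path is central.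

We can also look at the ends of both paths, the separate molecules on the product side. The reaction energy in electronic energy between the separate, relaxed molecules of the two sides at ωB97M-V/def2-TZVP//B3LYP-D3(BJ)/def2-SVP in the gas phase on the loss of more substituted bridge path, 16.2 kcal/mol, is lower than that on the loss of less substituted bridge path, 18.2 kcal/mol. The last pair of numbers for the board comes from the functional of the geometries: the barrier in electronic energy above the reactant at its lowest located minimum at B3LYP-D3(BJ)/def2-SVP in the gas phase on the loss of more substituted bridge path, 31.7 kcal/mol, is lower than that on the loss of less substituted bridge path, 38.4 kcal/mol.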